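What exactly changes between the two sides of this step, and what sits on the atoms that react?

Let us start from the groups on the reacting atoms, with the drawing in front of us: `CC(=O)[N-:8]/[N+:9](C)=[N:4]/C.C[C:3]#[C:2]C(F)(F)F>>CC(=O)[N:8]1[N:9](C)[N:4](C)[C:3](C)=[C:2]1C(F)(F)F`.

The step drawn here, read from left to right, is a 1,3-dipolar cycloaddition of an azimine to an alkyne.

The left side holds two molecules. The azimine is an open chain of three nitrogens. At one end, N8 carries an acetyl group and the formal negative charge. The middle nitrogen, N9, carries a methyl group and the formal positive charge, and a double bond joins it to N4. At the other end, N4 carries a methyl group of its own.

The second molecule is an alkyne with two different ends: C3 carries a methyl group, C2 carries a trifluoromethyl group, and the triple bond C3-C2 lies between them.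

Now match the ends. N4, the nitrogen with the methyl group, bonds to C3, the carbon with the methyl group. N8, the nitrogen with the acetyl group, bonds to C2, the carbon with the trifluoromethyl group. The two new bonds are N4-C3 and N8-C2, and no bond is drawn as broken.

The right side is one neutral molecule, a ring of five atoms: three nitrogens and two carbons. In that ring N4-N9 drops to a single bond, and C3-C2 is drawn as a double bond. Each of the three nitrogens now carries three single bonds and no formal charge.

One set of geometries, optimised at B3LYP-D3(BJ)/def2-SVP, serves both levels; the comparison is of electronic energies in the gas phase; by reaction energy is meant the difference between the separate, relaxed molecules of the two sides.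

The reaction energy of this step is -58.3 kcal/mol at M06-2X/def2-TZVP, -61.4 kcal/mol at ωB97M-V/def2-TZVP: a shift of -3.1 kcal/mol.

Among the 413 steps counted for this class, the median shift is -2.8 kcal/mol, with eight of ten between -3.7 kcal/mol and -1.8 kcal/mol; this step, one of those counted, lies inside that span.

With a further step of this class in hand, the reaction energy at ωB97M-V/def2-TZVP is estimated as the one at M06-2X/def2-TZVP less 2.8 kcal/mol, usually to within 1.0 kcal/mol (how far the span above reaches from its median); what the margin covers is the shift's spread among the counted steps, not the error of either level.

For this step the rule yields -58.3 kcal/mol less 2.8 kcal/mol, that is -61.1 kcal/mol, against -61.4 kcal/mol at ωB97M-V/def2-TZVP, a gap of 0.3 kcal/mol, inside the margin.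

How often such an estimate holds was counted on some computed cases of the class; for further cases it may hold less often.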